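On the board we have `[H]/N=[C:5](\N)[CH2:9][CH:1]=[O:7].[OH2:2]>>[H]/N=[C:5](\N)[CH:1]([OH:7])[CH2:9][OH:2]`. Of the bonds that form or break here, which has come furthest at the transition state: is it the bond between the methylene carbon and the amidine carbon?

One partner, `[H]/N=[C:5](\N)[CH2:9][CH:1]=[O:7]`, is an amidine joined through a methylene group to an aldehyde; the other, `[OH2:2]`, is water; the product `[H]/N=[C:5](\N)[CH:1]([OH:7])[CH2:9][OH:2]` is a diol that keeps the amidine. As drawn, C1-C5, C9-O2 and O7-H2 form, and C9-C5 and O2-H2 break. We keep in mind that where the path begins, the two partners lie side by side in one complex.

Reactant end of the path, transition state, product end: in that order, the Wiberg orders (IAO basis, at B3LYP-D3(BJ)/def2-SVP) of the bonds that change: C1-C5 0.00, 0.61, 0.95; C9-O2 0.01, 0.26, 0.97; O7-H2 0.00, 0.16, 0.82; C9-C5 0.98, 0.26, 0.01; O2-H2 0.89, 0.71, 0.04; C1-O7 1.88, 1.25, 0.97.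

C9-C5 is the link from the methylene carbon to the amidine carbon, O7-H2 the new hydroxyl bond on the former aldehyde oxygen, and in the calculation of the bonds that form or break, C9-C5, which breaks, has come furthest at the transition state, 74% of its change in bond order, and O7-H2, which forms, least, 19%. A synchronicity of 1 would mean that the bonds that form or break (C1-C5, C9-O2, O7-H2, C9-C5 and O2-H2) have all gone through the same share of their change in bond order at the transition state; it is 0.65, and the bonds that only change their order are not counted in it.

In e, and once more in the order reactant end of the path, transition state, product end, the named atoms bear these IAO charges, at B3LYP-D3(BJ)/def2-SVP: C5 0.27, 0.26, 0.26; C9 -0.32, -0.06, -0.04; O2 -0.70, -0.61, -0.54; H2 0.33, 0.34, 0.35; O7 -0.39, -0.65, -0.55; C1 0.28, 0.13, 0.09.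

O7 is the oxygen of the aldehyde group, bonded to C1 alone in the drawing of the reactant and to C1 and H2 in the product, and we see that O7 is more negative at the transition state than at either end of the path: by 0.26 e than at the reactant end, by 0.10 e than at the product end. C9 is the methylene carbon, placed between the amidine carbon and the aldehyde carbon at the start and bearing the hydroxyl oxygen O2 in the product, and for this atom we find that on the way to the transition state C9 has become more positive by 0.26 e: the largest such shift among the named atoms.

Reactant end of the path, transition state, product end: in that order, the sum of the Wiberg orders of the changing bonds that end at one atom: O7 (O7-H2 and C1-O7): 1.88, 1.41, 1.79, the transition state's the lowest of the three; C9 (C9-O2 and C9-C5): 0.99, 0.52, 0.98, the transition state's the lowest of the three. Where a labelled atom with two or more changing bonds is more negative at the transition state than at either end of the path, the sum of these bonds' orders is lowest at the transition state, by 0.10 or more against both ends, in 95 of every 100 such atoms in the steps computed for this set as this one was, neither lowest nor highest by that much in 5, and highest in 0; O7 belongs to the 95 with the lowest sum at the transition state.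

For this ring of six reacting atoms, with the amidine group passing from the methylene carbon to the aldehyde carbon, the calculation gives a barrier of 65.6 kcal/mol in electronic energy above the separated molecules at ωB97M-V/def2-TZVP//B3LYP-D3(BJ)/def2-SVP in the gas phase.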